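Which groups sit on the reacting atoms? The step as drawn is `Cn1cc[n:2]c1.C1CCC([CH2:7][Br:4])C1>>Cn1cc[n+:2]([CH2:7]C2CCCC2)c1.[Br-:4]`. On the left, N2 is the ring nitrogen of a five-membered ring that holds two nitrogens, and the methyl group stands on the other one. N2 has two ring carbons as neighbours, and one of them also binds the methylated nitrogen. C7 is a methylene carbon that carries Br4 on one side and a carbon of a five-membered ring of carbons on the other.

Which bonds change? N2-C7 forms, and C7-Br4 breaks. Two neutral partners go in; on the right, N2 bears a formal positive charge and Br4 stands alone as a bromide anion. As drawn, from left to right, this step is a Menshutkin-type alkylation of an azine or azole at nitrogen by an alkyl halide.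

What should the structures alone lead one to expect for the barrier? The forecaster reasoned that N2 would be a good nucleophile attacking C7 from the back. It thought that the positive charge of the product would spread over the ring and that this would bring the barrier down. C7 should be open to attack as a primary carbon. The forecaster expected the branch at the neighbouring ring carbon to raise the barrier somewhat. Bromide should be a good leaving group that would keep the barrier within reach. A polar continuum would favour the saddle point over the neutral complex.

What should one expect at the far end of the path? The forecaster expected the step to run downhill in the continuum. It reasoned that the continuum would pay for the charge separation and that the new carbon-nitrogen bond would be strong. The stabilisation of the product ring should push the energy further down.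

How high is the barrier in the calculation? Unless something else is named, an energy here is an electronic energy at ωB97M-V/def2-TZVP on geometries from B3LYP-D3(BJ)/ma-def2-SVP (with p functions on hydrogen) in a conductor-like polarizable continuum model of acetonitrile and a barrier is counted from the complex of the two partners; the geometries were optimised in that medium too. The calculation gives the step a barrier of 22.1 kcal/mol at ωB97M-V/def2-TZVP//B3LYP-D3(BJ)/ma-def2-SVP (with p functions on hydrogen) in a conductor-like polarizable continuum model of acetonitrile, in electronic energy, above the complex of the two partners. The blind forecast of 24.0 kcal/mol for the barrier in electronic energy above the complex of the two partners at ωB97M-V/def2-TZVP//B3LYP-D3(BJ)/ma-def2-SVP (with p functions on hydrogen) in a conductor-like polarizable continuum model of acetonitrile was 1.9 kcal/mol too high, which counts as a hit.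

How does that number move from one method to the next? Level after level on the same structures (the saddle point and the minima on both sides, from B3LYP-D3(BJ)/ma-def2-SVP (with p functions on hydrogen)), the barrier in electronic energy above the complex of the two partners in a conductor-like polarizable continuum model of acetonitrile reads 18.3 kcal/mol at B3LYP-D3(BJ)/ma-def2-SVP (with p functions on hydrogen), 18.4 kcal/mol at B3LYP-D3(BJ)/def2-TZVP, 21.3 kcal/mol at PBE0-D3(BJ)/def2-TZVP and 22.1 kcal/mol at ωB97M-V/def2-TZVP.

What does the medium contribute to the barrier? Three continua can be compared. For the first of them, going from the gas phase to a conductor-like polarizable continuum model of dichloromethane at B3LYP-D3(BJ)/ma-def2-SVP (with p functions on hydrogen), both on the geometries optimised in a conductor-like polarizable continuum model of acetonitrile, in electronic energy, lowers the barrier, counted from the complex of the two partners, by 5.1 kcal/mol. Next, going from the gas phase to a conductor-like polarizable continuum model of acetonitrile at B3LYP-D3(BJ)/ma-def2-SVP (with p functions on hydrogen), both on the geometries optimised in a conductor-like polarizable continuum model of acetonitrile, in electronic energy, lowers the barrier, counted from the complex of the two partners, by 5.7 kcal/mol. Last, going from the gas phase to a conductor-like polarizable continuum model of water at B3LYP-D3(BJ)/ma-def2-SVP (with p functions on hydrogen), both on the geometries optimised in a conductor-like polarizable continuum model of acetonitrile, in electronic energy, lowers the barrier, counted from the complex of the two partners, by 5.8 kcal/mol.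

Where does the step lead once the saddle point is passed? The step shows a -27.1 kcal/mol reaction energy at B3LYP-D3(BJ)/ma-def2-SVP (with p functions on hydrogen) in a conductor-like polarizable continuum model of acetonitrile, in electronic energy, between the minima at the two ends of the path. It also shows a -23.5 kcal/mol reaction energy at ωB97M-V/def2-TZVP//B3LYP-D3(BJ)/ma-def2-SVP (with p functions on hydrogen) in a conductor-like polarizable continuum model of acetonitrile, in electronic energy, between the minima at the two ends of the path. The blind forecast of -12.0 kcal/mol for the reaction energy in electronic energy between the minima at the two ends of the path at ωB97M-V/def2-TZVP//B3LYP-D3(BJ)/ma-def2-SVP (with p functions on hydrogen) in a conductor-like polarizable continuum model of acetonitrile was 11.5 kcal/mol too high.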